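`C/[N:1]=[N+:2](\C)[N-:3]c1ccccc1.CS[C:5]#[CH:6]`

Which bonds are made and which are broken at N1, N3, C5 and C6 in `C/[N:1]=[N+:2](\C)[N-:3]c1ccccc1.CS[C:5]#[CH:6]>>CS[C:5]1=[CH:6][N:3](c2ccccc2)[N:2](C)[N:1]1C`?

As drawn, from left to right, this step is a 1,3-dipolar cycloaddition of an azimine to an alkyne.

Two bonds are made: N1-C5 and N3-C6. Each joins an end of the azimine's nitrogen chain to a carbon of the alkyne. As drawn, no link between the reacting atoms is broken outright. N1 stays bonded to N2, N2 stays bonded to N3, and C5 stays bonded to C6.

Which of these links change their drawn order? N1-N2 drops to a single bond. C5-C6 drops from a triple bond to a double bond. The link between N2 and N3 is drawn as a single bond on both sides.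

What does the azimine `C/[N:1]=[N+:2](\C)[N-:3]c1ccccc1` carry at its three nitrogens? N1 bears a methyl group and is drawn with a double bond to N2. N2 bears a second methyl group and the formal positive charge. N3 bears a phenyl group and the formal negative charge.

What does the alkyne `[CH:6]#[C:5]SC` carry at its two carbons? C5 bears the methylthio group, with its sulfur attached directly to that carbon. C6 bears a hydrogen.

Which end meets which? N1, the methyl-bearing end of the chain, is joined to C5, the carbon with the sulfur. N3, the phenyl-bearing end, is joined to C6, the carbon with the hydrogen.

What is new in the product `CSC1=CN(c2ccccc2)N(C)N1C`? It has a five-membered ring of three nitrogens and two carbons, and its drawn structure carries no formal charges.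

Counted from the separated molecules; in this class two molecules meet at the saddle point; all at B3LYP-D3(BJ)/def2-SVP in the gas phase, the geometries and harmonic frequencies too.

The energy that vibrations keep at absolute zero, the zero-point energy, differs between starting point and saddle point: that difference is added.

In electronic energy 12.4 kcal/mol, with zero-point energy 13.2 kcal/mol: this reaction's correction comes to +0.8 kcal/mol.

338 reactions of the class are counted: their median correction is +1.0 kcal/mol, and four of five run from +0.7 kcal/mol to +1.3 kcal/mol.

Among these reactions a correction of +1.0 kcal/mol brought the electronic barrier to the one with zero-point energy, within a margin of 0.3 kcal/mol, in at least four cases in five.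

Here: 13.4 kcal/mol by the sum, 13.2 kcal/mol by the calculation: 0.2 kcal/mol apart, inside the margin.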